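Student: If a paper quotes a barrier for this step, how does that figure depend on the level that was chosen?

Tutor: Let us begin with the molecules themselves. The aldehyde `C[CH:5]=[O:6]` carries a methyl group and a hydrogen on its carbonyl carbon C5, and O6 is the carbonyl oxygen. The alkene `C/[CH:3]=[CH:9]/[CH2:7]C` has a methyl group on C3, a double bond from C3 to C9, and next to C9 the carbon C7, which bears a methyl group and the hydrogen H7.

Now compare with the product `C[CH:5]([OH:6])[CH:3](C)/[CH:9]=[CH:7]\C`. C5-C3 forms, and O6-H7 forms, while C7-H7 breaks. C9-C3 drops to a single bond, C7-C9 rises to a double bond, and C5-O6 drops to a single bond. So two molecules become one alcohol, and the alkene double bond moves by one position along the chain. At the saddle point the reacting atoms C5, O6, H7, C7, C9 and C3 form a ring of six atoms.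

How high is the climb to that ring? And what do the other levels give for the same structures? Before any figure, the convention: energies are given in electronic energy at B3LYP-D3(BJ)/def2-SVP in the gas phase, unless something else is named, and a barrier is counted from the separated molecules.

The geometry's own level comes with a dispersion term, which can be taken out. What does that term do here? In the calculation, at B3LYP-D3(BJ)/def2-SVP, in electronic energy, the D3(BJ) dispersion term lowers the barrier, counted from the separated molecules, by 7.2 kcal/mol.

Next comes the other functional with its own basis set, again as a single point, and going from B3LYP-D3(BJ)/def2-SVP to M06-2X/def2-TZVP//B3LYP-D3(BJ)/def2-SVP, in electronic energy in the gas phase, raises the barrier, counted from the separated molecules, by 4.8 kcal/mol.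

Set side by side for this one saddle point, keeping the structures of the saddle point and of the minima on both sides as B3LYP-D3(BJ)/def2-SVP gave them, the barrier in electronic energy above the separated molecules in the gas phase is 24.9 kcal/mol at B3LYP-D3(BJ)/def2-SVP, 32.1 kcal/mol at B3LYP/def2-SVP and 29.7 kcal/mol at M06-2X/def2-TZVP.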